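`Clc1ccc(/[CH:5]=[S+:1]/[O-:7])cc1.FC(F)(F)[C:6]#[CH:2]>>FC(F)(F)[C:6]1=[CH:2][C@H:5](c2ccc(Cl)cc2)[S:1][O:7]1`

`Clc1ccc(/[CH:5]=[S+:1]/[O-:7])cc1.N#CC[C:6]#[CH:2]>>N#CC[C:6]1=[CH:2][C@H:5](c2ccc(Cl)cc2)[S:1][O:7]1`

The two reactions drawn here belong to one class: read from left to right, each is a 1,3-dipolar cycloaddition of a sulfine (a thiocarbonyl oxide) to an alkyne.

The single change between the two structures is the group on C6 of the alkyne: a trifluoromethyl group in the trifluoromethyl member, and a cyanomethyl group in the cyanomethyl member, whose methylene carbon is bonded to C6 and carries the cyano group. In both members the alkyne is terminal, with C2 bearing hydrogen and joined to C6 by a triple bond. The sulfine is the same molecule in both: C5 bears hydrogen and a para-chlorophenyl ring and is double-bonded to S1, and S1 carries O7, with a positive formal charge drawn on S1 and a negative one on O7. Two bonds form, C5-C2 and O7-C6, and S1, O7, C6, C2 and C5 close into a ring. No bond between these atoms breaks as drawn: C5-S1 drops to a single bond, C2-C6 drops to a double bond, and the formal charges are gone. The changed group stands directly on C6, an atom that gains a bond; C2, the other alkyne carbon, also gains a bond and carries hydrogen. Each product is a five-membered ring of one sulfur, one oxygen and three carbons, with S1 bonded to O7 and to C5, and with C5 a stereocentre bearing hydrogen and the para-chlorophenyl ring.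

The two barriers have the same kind of zero: the separated molecules; all barriers here come from one level, B3LYP-D3(BJ)/def2-SVP, in the gas phase; two barriers that lie 1.0 kcal/mol or less apart count as too close to call; the geometries come from B3LYP-D3(BJ)/def2-SVP for both kinds of energy, the harmonic frequencies from the same level; a free energy here means 298.15 K and an ideal gas at 1 atm for every molecule; at the saddle point the two molecules move as one: of two molecules' translation and rotation only one molecule's is left, and the free energy counts that loss where the electronic energy does not.

In electronic energy the calculation gives 8.3 kcal/mol for the trifluoromethyl member and 7.1 kcal/mol for the cyanomethyl member; between the two lies a gap of 1.2 kcal/mol, the cyanomethyl member being the lower.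

In free energy, the trifluoromethyl member has a barrier of 21.5 kcal/mol and the cyanomethyl member one of 21.0 kcal/mol; the gap, 0.5 kcal/mol, is too close to call.

The trifluoromethyl member's barrier moves by +13.2 kcal/mol from electronic energy to free energy, the cyanomethyl member's by +13.9 kcal/mol; the gap between the two, counted as the cyanomethyl member's barrier less the trifluoromethyl member's, changes from -1.2 kcal/mol to -0.5 kcal/mol, by 0.7 kcal/mol.

Over 562 counted pairs, made of 457 reactions of this class, the sizes of the moves have these medians: 13.5 kcal/mol for a barrier, 0.4 kcal/mol for a gap; for eight of ten gaps the move is 0.7 kcal/mol or less; where the gap is called in electronic energy, in 276 pairs, the order holds in free energy in 221, turns in none and is too close to call in 55; this pair is one of those counted.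

When a further pair of the class is taken up, the gap in free energy is usually found within 0.7 kcal/mol of the gap in electronic energy; against a gap's 0.4 kcal/mol, a barrier's own median move is 13.5 kcal/mol: twice as much or more; the 0.7 kcal/mol comes from the spread of the gaps' moves and says nothing of the error of the harmonic treatment.

Worked on this pair: a move of 0.7 kcal/mol, within the allowance of 0.7 kcal/mol; the order of the two is called in electronic energy and too close to call in free energy.

How often such an estimate holds was counted on some computed cases of the class; for further cases it may hold less often.

The def2-SVP basis is too small for the bonds of oxidised sulfur. Outside that comparison, on the same geometries, the more reliable ωB97M-V/def2-TZVP gives electronic barriers of 17.0 kcal/mol for the trifluoromethyl member and 16.3 kcal/mol for the cyanomethyl member.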